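`C[C:2](C)=[N+:5]=[N-:3].Clc1ccc(C[C:6]#[CH:9])cc1`

Two methyl groups sit on C2 of the diazo compound `C[C:2](C)=[N+:5]=[N-:3]`, and the only other atom attached to that carbon is the central nitrogen N5. N5 is joined in turn to the terminal nitrogen N3, and the formal charges stand on these two nitrogens: plus on N5, minus on N3. The partner `Clc1ccc(C[C:6]#[CH:9])cc1` has a triple bond between C6 and C9. C9 carries one hydrogen and C6 carries a methylene group, which links it to a benzene ring with chlorine at the position opposite. The methylene group keeps that ring one atom away from the triple bond.

Which atoms can pair up? The two ends of the chain, C2 and N3, must each find one of the two alkyne carbons, and there are two ways to do it. On the path named substituted carbon at carbon, C2 meets C6 and N3 meets C9: `C[C:2](C)=[N+:5]=[N-:3].Clc1ccc(C[C:6]#[CH:9])cc1>>C[C:2]1(C)[N:5]=[N:3][CH:9]=[C:6]1Cc1ccc(Cl)cc1`. C2-C6 and N3-C9 are the two new bonds, and the product is `C[C:2]1(C)[N:5]=[N:3][CH:9]=[C:6]1Cc1ccc(Cl)cc1`. On the path named substituted carbon at nitrogen, the pairing is crossed, with C2 meeting C9 and N3 meeting C6: `C[C:2](C)=[N+:5]=[N-:3].Clc1ccc(C[C:6]#[CH:9])cc1>>C[C:2]1(C)[N:5]=[N:3][C:6](Cc2ccc(Cl)cc2)=[CH:9]1`. Here C2-C9 and N3-C6 are the new bonds, and the product is `CC1(C)C=C(Cc2ccc(Cl)cc2)N=N1`.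

What do the two products share, and where do they part? Both are five-membered rings made of C2, N5, N3 and the two alkyne carbons, with the two methyl groups still on C2. In both, C2-N5 drops to a single bond, and C6-C9 is drawn as a double bond in the ring. They part in the place of the methylene group. On the substituted carbon at carbon path, C6 with this group stands next to C2. On the substituted carbon at nitrogen path, C6 stands next to N3, and C9 with its hydrogen stands next to C2.

What would one expect from the structures alone? The forecaster reasoned that the two methyl groups would make C2 a nucleophilic end of the dipole. It argued that C9 would be the more electrophilic alkyne carbon and the more open one, though the first claim is probably mistaken, as an alkyl group usually makes the terminal carbon the more nucleophilic end. The forecaster thought that C2 would push its methyl groups against the benzylic substituent if it bonded to C6. It judged that this effect would count for more than the electronic preference it had assumed. The forecaster expected that the substituted carbon at nitrogen path would have the lower barrier.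

The level is ωB97M-V/def2-TZVP//B3LYP-D3(BJ)/def2-SVP in the gas phase, the energies are given in electronic energy and a barrier is counted from the separated molecules, unless something else is named. The blind forecast that the substituted carbon at nitrogen path would have the lower barrier does not hold: the barrier in electronic energy above the separated molecules at ωB97M-V/def2-TZVP//B3LYP-D3(BJ)/def2-SVP in the gas phase on the substituted carbon at nitrogen path, 12.0 kcal/mol, and that on the substituted carbon at carbon path, 12.9 kcal/mol, are about the same. Put as a gap between the two, the barrier in electronic energy above the separated molecules at ωB97M-V/def2-TZVP//B3LYP-D3(BJ)/def2-SVP in the gas phase of the substituted carbon at carbon path and that of the substituted carbon at nitrogen path lie 0.9 kcal/mol apart, which counts as about the same. The substituted carbon at nitrogen path and the substituted carbon at carbon path lie too close to name a winner.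

Does anything part the two paths at the far end, where the rings stand finished? Both products hold the same ring atoms and the same groups. The reaction energy in electronic energy between the separate, relaxed molecules of the two sides at ωB97M-V/def2-TZVP//B3LYP-D3(BJ)/def2-SVP in the gas phase on the substituted carbon at nitrogen path, -60.9 kcal/mol, and that on the substituted carbon at carbon path, -60.8 kcal/mol, are about the same.

What do the two saddle points look like? In each, the reacting atoms form a ring of five atoms: the three atoms of the chain and the two alkyne carbons. For everything on bond change and charge from here on, the charges are IAO charges and the bond orders are of Wiberg's kind, in the IAO basis, at B3LYP-D3(BJ)/def2-SVP. The transition state is early in both paths. The two paths are about the same in the mean share of their change in bond order that the two forming bonds have made and the charge on C2, all at the transition state.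

Two bonds are forming at each saddle point, and one can ask how evenly they move. The synchronicity at the transition state of the substituted carbon at nitrogen path, 0.84, is smaller than that at the transition state of the substituted carbon at carbon path, 0.94.

The charges come next, atom by atom, beginning with the nitrogen at the end of the chain. On N3, the charge on N3 at the transition state of the substituted carbon at carbon path, -0.11 e, is more positive than that at the transition state of the substituted carbon at nitrogen path, -0.14 e. C9 is the alkyne carbon with the hydrogen, and C6 is the one with the methylene group. Turning to these two carbons, one finds -0.26 e on C9 at the transition state of the substituted carbon at nitrogen path and -0.06 e on C6. The other path shows -0.25 e on C9 at the transition state of the substituted carbon at carbon path and -0.08 e on C6.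

One last pair of barriers comes from the method that supplied the geometries. The barrier in electronic energy above the separated molecules at B3LYP-D3(BJ)/def2-SVP in the gas phase on the substituted carbon at nitrogen path, 9.0 kcal/mol, and that on the substituted carbon at carbon path, 9.6 kcal/mol, are about the same.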